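In `C[N+:2](C)([O-:9])[CH2:8][CH2:3]C=O>>C[N:2](C)[OH:9].O=C[CH:3]=[CH2:8]`, the formally cationic nitrogen N2 bears two methyl groups, the formally anionic oxygen O9 and the methylene carbon C8, and C8 is bonded to C3, which carries H3 and an aldehyde group. The step drawn here, read from left to right, is a Cope elimination. The reactant is an amine oxide, with the aldehyde carbon bonded to C3. O9 takes H3 from C3: the H3-O9 bond forms, the H3-C3 bond breaks, and the C8-N2 bond breaks. C3-C8 rises to a double bond. Two molecules result: a hydroxylamine, in which O9 now bears the former H3 and N2 is neutral, and propenal. The saddle point is s-cis: the carbonyl group on C3 has its oxygen on the same side of its bond to C3 as the forming double bond C3-C8. The geometries come from B3LYP-D3(BJ)/def2-SVP; the barriers, electronic energies in the gas phase, count from the reactant at its lowest located minimum. This step's barrier reads 10.9 kcal/mol at M06-2X/def2-TZVP and 10.8 kcal/mol at ωB97M-V/def2-TZVP, a move by -0.1 kcal/mol. Of its class 81 steps are computed alike: for them that move has a median of -0.7 kcal/mol, and eight of ten lie between -1.0 kcal/mol and 0.0 kcal/mol: this step lies inside that span. The barrier at ωB97M-V/def2-TZVP of a next step computed alike is estimated by its barrier at M06-2X/def2-TZVP with the class's median added, give or take 0.7 kcal/mol: among the steps counted the allowance covered eight of ten or more. With no median added, this step's two barriers, 10.9 kcal/mol and 10.8 kcal/mol, are 0.1 kcal/mol apart; with the median added the sum reads 10.2 kcal/mol and misses by 0.6 kcal/mol: within the allowance; on this step the median added makes the miss larger, not smaller. This step belongs to the 81 steps counted.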